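`C[N:7]=[N+:9]=[N-:3].COC(OC)[C:1]#[C:4]C`

Start with what the drawings give: methyl azide, `CN=[N+]=[N-]`, adds to two internal alkynes that each carry a methyl group on C4. For the dimethoxymethyl member the reaction is `C[N:7]=[N+:9]=[N-:3].COC(OC)[C:1]#[C:4]C>>COC(OC)[c:1]1[n:3][n:9][n:7](C)[c:4]1C`. For the pentafluorophenyl member it is `C[N:7]=[N+:9]=[N-:3].C[C:4]#[C:1]c1c(F)c(F)c(F)c(F)c1F>>C[n:7]1[n:9][n:3][c:1](-c2c(F)c(F)c(F)c(F)c2F)[c:4]1C`. In both, N7 bears the azide's methyl group, N9 is the middle nitrogen and N3 is the terminal one. N7-C4 and N3-C1 form, and a five-membered ring closes. The one change is the group on C1: a saturated carbon with two methoxy groups in one member, a ring with five fluorines in the other. That group sits directly on a reacting atom. C1 is the alkyne carbon that bonds to N3, and C4 is its neighbour.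

The forecaster reasoned that the dimethoxymethyl group could not conjugate with the triple bond and would leave the frontier orbitals of the alkyne close to those of a simple dialkyl alkyne. The forecaster expected the pentafluorophenyl ring to conjugate with the triple bond and to lower the empty pi orbital of the alkyne, making it a better acceptor for the azide's filled orbital. The forecaster judged that this electronic help would outweigh what it mistook for a mismatch, N3 attaching to the ring-bearing carbon; that is in fact the matched orientation, as it pairs the azide's nucleophilic end, N7, with the alkyne's electrophilic carbon, C4. The forecaster concluded that the pentafluorophenyl member would have the lower barrier, and it guessed a figure for the gap.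

Unless the sentence names something else, read every energy as electronic energy at ωB97M-V/def2-TZVP on geometries from B3LYP-D3(BJ)/def2-SVP in the gas phase and every barrier as measured from the complex of the two partners. The blind forecast that the pentafluorophenyl member would have the lower barrier holds: the barrier in electronic energy above the complex of the two partners at ωB97M-V/def2-TZVP//B3LYP-D3(BJ)/def2-SVP in the gas phase for the pentafluorophenyl member, 25.4 kcal/mol, is lower than that for the dimethoxymethyl member, 26.6 kcal/mol. On the size of the gap, the blind forecast of 2.0 kcal/mol for the gap by which the pentafluorophenyl member would lie below the other, both barriers taken in electronic energy above the complex of the two partners at ωB97M-V/def2-TZVP//B3LYP-D3(BJ)/def2-SVP in the gas phase, came out 0.8 kcal/mol too large, which counts as a hit. As a difference between the members, the barrier in electronic energy above the complex of the two partners at ωB97M-V/def2-TZVP//B3LYP-D3(BJ)/def2-SVP in the gas phase of the dimethoxymethyl member lies 1.2 kcal/mol above that of the pentafluorophenyl member.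

Now the transition states, where the reacting atoms form a ring of five atoms in both members. By bond order is meant the Wiberg bond order in the IAO basis, by charge the IAO charge, at B3LYP-D3(BJ)/def2-SVP. The group stands on C1. The next bond to ask about is N3-C1. N3-C1 at the transition state of the dimethoxymethyl member, 2.13 Å, is shorter than that bond at the transition state of the pentafluorophenyl member, 2.24 Å. The other new bond is N7-C4, on the carbon with the methyl group. N7-C4 at the transition state of the dimethoxymethyl member, 2.25 Å, is longer than that bond at the transition state of the pentafluorophenyl member, 2.15 Å.

How far has each bond come within its own member? At the transition state of the dimethoxymethyl member, N3-C1 and N7-C4 are about equally far along; at the transition state of the pentafluorophenyl member, N7-C4 and N3-C1 are about equally far along. For the place on the path, the transition state is early in both members. On the reacting atoms themselves, the two members are about the same in the charge on N7, the charge on N3, the charge on C4 and the charge on C1, all at the transition state.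

The step ends at the product, `COC(OC)c1nnn(C)c1C` in the dimethoxymethyl member and `Cc1c(-c2c(F)c(F)c(F)c(F)c2F)nnn1C` in the pentafluorophenyl member. The reaction energy in electronic energy between the minima at the two ends of the path at ωB97M-V/def2-TZVP//B3LYP-D3(BJ)/def2-SVP in the gas phase for the pentafluorophenyl member, -69.6 kcal/mol, is higher than that for the dimethoxymethyl member, -71.0 kcal/mol.

Two further barrier values belong in these notes. The dimethoxymethyl member has a barrier for the dimethoxymethyl member of 23.7 kcal/mol in electronic energy above the complex of the two partners at B3LYP-D3(BJ)/def2-SVP in the gas phase. The pentafluorophenyl member has a barrier for the pentafluorophenyl member of 22.5 kcal/mol in electronic energy above the complex of the two partners at B3LYP-D3(BJ)/def2-SVP in the gas phase.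

Does the N3-C1 distance at the transition state go along with the barrier?

In this pair the lower barrier in electronic energy above the complex of the two partners at ωB97M-V/def2-TZVP//B3LYP-D3(BJ)/def2-SVP in the gas phase goes with the longer N3-C1 distance at the transition state.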